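In this case the forecaster could see the structures, the bonds that change, the level, the medium and the question put to it; it could see no number of the calculation. The reaction as drawn is `Brc1[c:3]([cH:8][cH:5]c(c1)/C=C1\OC(=O)N(c2ccc(cc2)OC)C1)O.[CH3:4]>>N1(c2ccc(cc2)OC)C/C(=C/C2=[CH:5][C@H:8]([C:3](C(=C2)Br)O)[CH3:4])OC1=O`. On the left stand the substrate and the methyl radical, whose carbon is C4. In the substrate, C8 is a ring carbon bearing hydrogen and bonded to C3 and C5, and C3 carries the hydroxyl group. In the product, C8 bears the methyl group, and the bond that forms is C8-C4. The step is an attack of a small carbon radical at a carbon of a six-membered aromatic ring.

The forecaster reasoned that the new bond would turn C8 tetrahedral. It reasoned that spin should spread over C3, C5 and the ring carbon para to C8. The forecaster expected the hydroxyl group on C3 to give some stabilisation to that spin. The forecaster judged that the carbon carrying the alkene would be a nodal position, and that the alkene would add almost no delocalisation. It argued that bromine would affect the ring only slightly through induction. The forecaster reasoned from the barrier it expected for methyl addition to a simple arene. The forecaster concluded that the substituents should bring the barrier only slightly below that of plain benzene. The forecaster thought that a weak attraction between the radical and the large pi system might also favour a lower barrier. The forecaster assumed that the new carbon-carbon bond would make the step release energy. It inferred an early transition state with a long forming bond. The forecaster reasoned that C8-C4 would have the separation of other early carbon radical additions to aromatic rings.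

Energies come in next. The scale is gas-phase electronic energy, from the separated molecules. OrbMol v2 (a neural network potential) produced both geometries and energies.

Addition at C8 comes with an 8.2 kcal/mol barrier. The blind guess of 7.0 kcal/mol for the barrier came out 1.2 kcal/mol too low. The two sides of the step differ by a -18.0 kcal/mol reaction energy, between the separate, relaxed molecules of both sides. One initial conformer lies behind the barrier.

The geometry around C8 is the next question. The ring there shows C8-C3 at 1.39 Å at the start of the path and C5-C8 at 1.38 Å at the start of the path. The same pair shows C8-C3 measuring 1.41 Å at the transition state and C5-C8 at 1.41 Å in the transition structure. It then shows C8-C3 at 1.49 Å at the end of the path and C5-C8 at 1.50 Å in the path's last minimum. The bond to the methyl carbon remains to be examined. The calculation shows C8-C4 measuring 1.54 Å at the product end and C8-C4 at 2.18 Å at the transition state. The forecast of 2.30 Å for C8-C4 proved 0.12 Å too long. The potential approximates ωB97M-V with def2-TZVPD. One shift fitted to DFT on related steps raised the energy of the separated reactants by four tenths of a kcal/mol.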